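What the forecaster could see was limited to the drawn structures, the bonds that change, and the method and medium in which the answer was wanted. What stayed hidden was every number of the calculation: energies, lengths, bond orders and charges alike. The case is the addition of `C=[C:3]=[N:8][NH:9]N` to `[CH2:7]=[CH:6]C`, giving `C=[C:3](/[N:8]=[N:9]/N)[CH:6](C)[CH3:7]`. To fix the names, partner A is `C=[C:3]=[N:8][NH:9]N`, which bears C3, H9, N8 and N9, and partner B is `[CH2:7]=[CH:6]C`, which bears C6 and C7. Read off the structures, H9 sits on N9, N9 is joined to N8, and N8 is doubly bonded to C3, the middle carbon of a cumulated unit. In the propene molecule, C6 bears the methyl group and C7 is the methylene end. The bond C6-C3 forms and C7-H9 forms, while N9-H9 breaks. As drawn, N8-N9 rises to a double bond, C3-N8 drops to a single bond, and C6-C7 drops to a single bond. The reacting atoms C3, N8, N9, H9, C7 and C6 close a ring of six in the transition state.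

The forecaster reasoned that C3 is strongly electrophilic, so that the carbon-carbon bond should be ahead while the hydrogen transfer should trail it. The forecaster thought that the methyl group on C6 would help the alkene to act as a nucleophile. It reasoned that the amino group on N9 would make the bond to H9 easier to loosen. Against this, the forecaster argued that an unactivated alkene and a neutral partner would carry an electronic and entropic cost, and that bonding at the internal carbon would add to it. The barrier was guessed on that balance. For the hydrogen in flight, N9-H9 was expected to be stretched only moderately, and C7-H9 was expected to be still long, because the forecaster pictured the transfer as trailing. The forecaster judged that the bonds traded would make the reaction moderately exothermic, and it concluded that the saddle point should be central.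

Turning to the calculation, the path runs in one stage. The saddle point it locates has a single imaginary frequency of 604i cm-1, and its geometry shows lengths of 1.62 Å for C7-H9 and 2.03 Å for C6-C3 and 1.12 Å for N9-H9 at the transition state. For reference, the path has N9-H9 at 1.02 Å at the reactant end of the path, and it ends with C7-H9 at 1.10 Å at the product end of the path and C6-C3 at 1.52 Å. How far each bond has changed needs a convention: the charges are IAO charges and the bond orders are of Wiberg's kind, in the IAO basis, at B3LYP-D3(BJ)/def2-SVP. On that footing the calculation gives C6-C3 with a bond order of 0.43 at the transition state and C7-H9 with a bond order of 0.21, along with N9-H9 with a bond order of 0.69. Expressed as progress, C6-C3 has covered 43% of the way to its product bond order, whereas C7-H9 has covered 20% of the way to its product bond order. For the bond being given up, N9-H9 has covered 22% of the way to its product bond order. Over the set, the three forming and breaking bonds have made 28% of their change in bond order on average. The calculation also assigns a synchronicity of 0.74 at the transition state. As to polarity between the molecules, it finds a net charge of 0.00 e on partner A at the transition state.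

The energies also need a convention: unless something else is named, an energy here is an electronic energy at ωB97M-V/def2-TZVP on geometries from B3LYP-D3(BJ)/def2-SVP in the gas phase, and a barrier is counted from the separated molecules. The calculation gives a 21.8 kcal/mol barrier in electronic energy above the separated molecules at ωB97M-V/def2-TZVP//B3LYP-D3(BJ)/def2-SVP in the gas phase. How this depends on the method can be stated for three levels: the same saddle point gives a barrier in electronic energy above the separated molecules in the gas phase of 13.3 kcal/mol at B3LYP-D3(BJ)/def2-SVP, 21.7 kcal/mol at M06-2X/def2-TZVP and 21.8 kcal/mol at ωB97M-V/def2-TZVP. The climb can be divided between the two molecules, where the electronic distortion energy of partner A at B3LYP-D3(BJ)/def2-SVP in the gas phase, 20.8 kcal/mol, is larger than that of partner B, 11.0 kcal/mol. Set against these costs, the calculation gives an electronic interaction energy of -18.6 kcal/mol between the two distorted partners at the transition state at B3LYP-D3(BJ)/def2-SVP in the gas phase.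

The verdicts can now be taken item by item. On the barrier: the blind forecast of 28.0 kcal/mol for the barrier in electronic energy above the separated molecules at ωB97M-V/def2-TZVP//B3LYP-D3(BJ)/def2-SVP in the gas phase came out 6.2 kcal/mol too high. On the forming bond to hydrogen: the blind forecast of 1.45 Å for C7-H9 at the transition state came out 0.17 Å too short. On the breaking bond to hydrogen: the forecast of 1.25 Å for N9-H9 came out 0.13 Å too long, which counts as a hit. On the position of the saddle point along the path: the blind forecast that the transition state would be central does not hold: the saddle point is early.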